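The forecaster thought of a poorly matched pair at first sight. I write the step down before going on: `O=c1o[c:1](-c2ccccc2)[cH:6][cH:7][cH:3]1.Cl[C:5]#[CH:9]>>O=C1O[C@@:1]2(c3ccccc3)[CH:6]=[CH:7][C@@H:3]1[CH:9]=[C:5]2Cl`. As drawn, from left to right, this step is a Diels-Alder reaction of a 2-pyrone with an alkyne. Partner A is `O=c1[cH:3][cH:7][cH:6][c:1](-c2ccccc2)o1`, which bears C1, C3, C6 and C7, and partner B is `[CH:9]#[C:5]Cl`, which bears C5 and C9.

I read the structures and commit to what is drawn. Partner A is a ring closed through a carbonyl carbon and a ring oxygen. C1 bears the phenyl group and is bonded to the ring oxygen. C3 is bonded to the carbonyl carbon. C6 and C7 lie between C1 and C3. Partner B is a triple bond between C5 and C9. C5 bears the chlorine. C9 bears a hydrogen. Two bonds form: C3-C9 and C1-C5. In the product, C7-C6 rises to a double bond. C3-C7 and C6-C1 drop to single bonds. C9-C5 is drawn double there. The carbonyl carbon and the ring oxygen span C1 and C3 as a bridge. That is the whole change as drawn.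

Now I go back to the forecaster's reasoning. The forecaster reasoned that the lactone group would leave partner A electron-poor. It reasoned that partner B would be only weakly activated. The forecaster concluded that neither partner should polarise the other. It thought that partner A would have to give up part of its delocalisation. It judged that alkynes would be sluggish partners here. The forecaster concluded that the climb would be costly.

The forecaster reasoned that the phenyl group on C1 would hamper C1-C5. It expected the hydrogen end at C9 to be less encumbered. It expected C3-C9 to be the shorter bond at the transition state, with C1-C5 the longer. It expected both to stay long. The forecaster concluded that a costly climb would make the transition state central.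

I turn to the calculation. I begin with the frontier orbitals. Partner A has the HOMO of partner A at -6.2 eV at B3LYP-D3(BJ)/def2-SVP and the LUMO of partner A at -2.2 eV at B3LYP-D3(BJ)/def2-SVP. Partner B has the HOMO of partner B at -7.5 eV at B3LYP-D3(BJ)/def2-SVP and the LUMO of partner B at 0.9 eV at B3LYP-D3(BJ)/def2-SVP. I pair them across the two molecules. The gap from the HOMO of partner A to the LUMO of partner B at B3LYP-D3(BJ)/def2-SVP, 7.2 eV, is larger than the gap from the HOMO of partner B to the LUMO of partner A at B3LYP-D3(BJ)/def2-SVP, 5.3 eV.

Next, the shape of the path. The path runs in one stage. Now I want the height of the climb. Energies are given in electronic energy at ωB97M-V/def2-TZVP//B3LYP-D3(BJ)/def2-SVP in the gas phase, unless something else is named, and a barrier is counted from the separated molecules. With the saddle point and the minima on both sides kept as optimised at B3LYP-D3(BJ)/def2-SVP, the barrier in electronic energy above the separated molecules in the gas phase comes to 18.6 kcal/mol at B3LYP-D3(BJ)/def2-SVP, 28.6 kcal/mol at B3LYP/6-31G(d), 21.3 kcal/mol at M06-2X/6-31G(d), 23.2 kcal/mol at ωB97X-D/def2-SVP and 23.4 kcal/mol at ωB97M-V/def2-TZVP. The blind forecast of 28.0 kcal/mol for the barrier in electronic energy above the separated molecules at ωB97M-V/def2-TZVP//B3LYP-D3(BJ)/def2-SVP in the gas phase was 4.6 kcal/mol too high.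

Now the other end of the step. The whole step carries a reaction energy of -41.5 kcal/mol in electronic energy between the separate, relaxed molecules of the two sides at ωB97M-V/def2-TZVP//B3LYP-D3(BJ)/def2-SVP in the gas phase.

Does a continuum medium move the climb? Going from the gas phase to a conductor-like polarizable continuum model of acetonitrile at B3LYP-D3(BJ)/def2-SVP, in electronic energy, raises the barrier, counted from the separated molecules, by 1.1 kcal/mol. Going from the gas phase to the SMD (solvation model based on density) continuum model of acetonitrile at B3LYP-D3(BJ)/def2-SVP, in electronic energy, moves the barrier, counted from the separated molecules, by 0.3 kcal/mol, which counts as about the same. The second medium comes next. Going from the gas phase to a conductor-like polarizable continuum model of toluene at B3LYP-D3(BJ)/def2-SVP, in electronic energy, moves the barrier, counted from the separated molecules, by 0.6 kcal/mol, which counts as about the same. Going from the gas phase to the SMD (solvation model based on density) continuum model of toluene at B3LYP-D3(BJ)/def2-SVP, in electronic energy, moves the barrier, counted from the separated molecules, by 0.4 kcal/mol, which counts as about the same.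

I go to the saddle point itself. It has a single imaginary frequency of 480i cm-1. I measure the two new bonds there. The optimised structure has a C3-C9 distance of 2.14 Å at the transition state. The forecast of 2.18 Å for C3-C9 was 0.04 Å too long, which counts as a hit. The other new bond stands with a C1-C5 distance of 2.40 Å. The forecast of 2.45 Å for C1-C5 was 0.05 Å too long, which counts as a hit. For scale, I take a C3-C9 distance of 1.52 Å at the product end of the path and a C1-C5 distance of 1.54 Å.

Now the electrons. Charges are IAO charges and bond orders are Wiberg bond orders in the IAO basis, at B3LYP-D3(BJ)/def2-SVP. I take the atoms one by one. I set -0.23 e on C3 at the reactant end of the path beside -0.18 e on C3 at the transition state. At the phenyl end of the ring I set 0.24 e on C1 at the reactant end of the path beside 0.23 e on C1 at the transition state. On the hydrogen end of the alkyne I set -0.23 e on C9 at the reactant end of the path beside -0.21 e on C9 at the transition state. On the chlorine end I set -0.11 e on C5 at the reactant end of the path beside -0.14 e on C5 at the transition state.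

I stay at the saddle point for the bonds inside each partner. The ring of partner A has a C7-C6 bond order of 1.47, a C3-C7 bond order of 1.35 and a C6-C1 bond order of 1.34. Partner B has a C9-C5 bond order of 2.40.

That leaves the question of how far the two new bonds have come. I read a C3-C9 bond order of 0.37 and a C1-C5 bond order of 0.25. C3-C9 stands at 38% of its change in bond order, and C1-C5 stands at 26% of its change in bond order. On average the two forming bonds stand at 32% of their change in bond order. I check the motion as well. C3-C9 makes up 53% of the stretching of the two forming bonds in the imaginary mode, and C1-C5 makes up 47% of the stretching of the two forming bonds in the imaginary mode. The pair of bonds comes with a synchronicity of 0.81 at the transition state. The blind forecast that the transition state would be central does not hold: this is an early transition state.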